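`COC(=O)[C:1]1=[C:3](c2ccc(C#N)cc2)[C@H:7]2O[C@@H:8]1[CH:4]=[CH:6]2`

I start with what is drawn. C1 carries the ester group. C3 carries a phenyl ring, and that ring has a cyano group at its far end. C1 and C3 share a double bond. C7 is bonded to C3, C8 is bonded to C1, and one oxygen bridges C7 and C8. C4 and C6 share the other double bond. I write the step out: `COC(=O)[C:1]1=[C:3](c2ccc(C#N)cc2)[C@H:7]2O[C@@H:8]1[CH:4]=[CH:6]2>>COC(=O)[C:1]#[C:3]c1ccc(C#N)cc1.o1[cH:7][cH:6][cH:4][cH:8]1`.

As drawn, from left to right, this step is a retro-Diels-Alder loss of an alkyne from a 7-oxanorbornadiene to a furan.

I count what changes. Two bonds break, C7-C3 and C8-C1. C1-C3 rises to a triple bond. C7-C6 and C4-C8 rise to double bonds, and C6-C4 drops to a single bond. The oxygen stays with C4, C6, C7 and C8, which gives furan. The ester and the cyanophenyl ring leave on the alkyne.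

The forecaster reasoned that losing two bonds would cost more than the furan ring and the new pi bond would return. The forecaster judged that the furan ring would bring only a weak gain. A step that costs energy overall was what the forecaster expected. The forecaster assumed, probably wrongly, that these adducts would come apart on mild heating; oxanorbornadienes like this one usually need strong heating to lose the alkyne.

Time for a number. Unless something else is named, an energy here is an electronic energy at ωB97M-V/def2-TZVP on geometries from B3LYP-D3(BJ)/def2-SVP in the gas phase, and a barrier is counted from the reactant at its lowest located minimum. The calculation gives a barrier of 41.8 kcal/mol in electronic energy above the reactant at its lowest located minimum at ωB97M-V/def2-TZVP//B3LYP-D3(BJ)/def2-SVP in the gas phase. The blind forecast of 29.0 kcal/mol for the barrier in electronic energy above the reactant at its lowest located minimum at ωB97M-V/def2-TZVP//B3LYP-D3(BJ)/def2-SVP in the gas phase lies 12.8 kcal/mol under the calculated value.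

I commit to that saddle point and change only the kind of energy. Zero-point energy comes in with a barrier of 38.9 kcal/mol in electronic energy with zero-point energy above the reactant at its lowest located minimum at ωB97M-V/def2-TZVP//B3LYP-D3(BJ)/def2-SVP in the gas phase. Enthalpy brings a barrier of 39.7 kcal/mol in enthalpy above the reactant at its lowest located minimum at ωB97M-V/def2-TZVP//B3LYP-D3(BJ)/def2-SVP in the gas phase.

The free energy of activation is the gap in free energy between the saddle point and the reactant it starts from.

The harmonic treatment yields a barrier of 37.0 kcal/mol in free energy (harmonic, 1 atm) above the reactant at its lowest located minimum at ωB97M-V/def2-TZVP//B3LYP-D3(BJ)/def2-SVP in the gas phase. I switch the standard state and read a barrier of 37.0 kcal/mol in free energy (harmonic, 1 M) above the reactant at its lowest located minimum at ωB97M-V/def2-TZVP//B3LYP-D3(BJ)/def2-SVP in the gas phase. Next I change the low modes, which yields a barrier of 37.8 kcal/mol in free energy (low modes after Grimme, 1 atm) above the reactant at its lowest located minimum at ωB97M-V/def2-TZVP//B3LYP-D3(BJ)/def2-SVP in the gas phase. One more switch of standard state brings a barrier of 37.8 kcal/mol in free energy (low modes after Grimme, 1 M) above the reactant at its lowest located minimum at ωB97M-V/def2-TZVP//B3LYP-D3(BJ)/def2-SVP in the gas phase.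

Now I keep the geometries and change the level. On the geometries optimised at B3LYP-D3(BJ)/def2-SVP, the saddle point's and those of the minima on both sides, the barrier in electronic energy above the reactant at its lowest located minimum in the gas phase comes to 35.0 kcal/mol at B3LYP-D3(BJ)/def2-SVP, 32.3 kcal/mol at B3LYP-D3(BJ)/def2-TZVP, 38.3 kcal/mol at PBE0-D3(BJ)/def2-TZVP and 41.8 kcal/mol at ωB97M-V/def2-TZVP. One shift at a time, going from B3LYP-D3(BJ)/def2-SVP to B3LYP-D3(BJ)/def2-TZVP//B3LYP-D3(BJ)/def2-SVP, in electronic energy in the gas phase, lowers the barrier, counted from the reactant at its lowest located minimum, by 2.7 kcal/mol. Going from B3LYP-D3(BJ)/def2-SVP to PBE0-D3(BJ)/def2-TZVP//B3LYP-D3(BJ)/def2-SVP, in electronic energy in the gas phase, raises the barrier, counted from the reactant at its lowest located minimum, by 3.3 kcal/mol.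

Solvent is the last thing I vary. Going from the gas phase to a conductor-like polarizable continuum model of acetonitrile at B3LYP-D3(BJ)/def2-SVP, in electronic energy, moves the barrier, counted from the reactant at its lowest located minimum, by 0.3 kcal/mol, which counts as about the same. Going from the gas phase to the SMD (solvation model based on density) continuum model of acetonitrile at B3LYP-D3(BJ)/def2-SVP, in electronic energy, moves the barrier, counted from the reactant at its lowest located minimum, by 0.1 kcal/mol, which counts as about the same. Going from the gas phase to a conductor-like polarizable continuum model of toluene at B3LYP-D3(BJ)/def2-SVP, in electronic energy, moves the barrier, counted from the reactant at its lowest located minimum, by 0.2 kcal/mol, which counts as about the same. Going from the gas phase to the SMD (solvation model based on density) continuum model of toluene at B3LYP-D3(BJ)/def2-SVP, in electronic energy, moves the barrier, counted from the reactant at its lowest located minimum, by 0.2 kcal/mol, which counts as about the same.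

Where does the step lead? The path ends at a 13.3 kcal/mol reaction energy in electronic energy between the minima at the two ends of the path at ωB97M-V/def2-TZVP//B3LYP-D3(BJ)/def2-SVP in the gas phase. The geometry's own level shows a 9.4 kcal/mol reaction energy in electronic energy between the minima at the two ends of the path at B3LYP-D3(BJ)/def2-SVP in the gas phase. The separated products sit at a 20.1 kcal/mol reaction energy in electronic energy between the separate, relaxed molecules of the two sides at ωB97M-V/def2-TZVP//B3LYP-D3(BJ)/def2-SVP in the gas phase. The blind forecast of 17.0 kcal/mol for the reaction energy in electronic energy between the separate, relaxed molecules of the two sides at ωB97M-V/def2-TZVP//B3LYP-D3(BJ)/def2-SVP in the gas phase lies 3.1 kcal/mol under the calculated value.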